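Start with the drawing and look at which groups sit on and next to the reacting atoms: `CO[B:6](OC)[C@@H:5]1[CH:3]=[CH:7][C:8](C(F)(F)F)=[CH:4]1>>CO[B:6](OC)[C@H:3]1[CH:5]=[CH:4][C:8](C(F)(F)F)=[CH:7]1`. As drawn, from left to right, this step is a [1,5]-sigmatropic shift of a boryl group around a cyclopentadiene ring. The two sides of this step are mirror images of one molecule, which a drawing without stereo marks does not show: the step is degenerate. What does the reactant carry? Its ring has five carbons, and you can walk it as C5, C3, C7, C8, C4. C5 is the saturated ring carbon: it bears one hydrogen and the boron atom B6, and B6 bears two methoxy groups. The ring neighbours of C5 are C3 and C4, each with one hydrogen. C3 is double-bonded to C7, and C4 to C8. And the trifluoromethyl group? You find it on C8. Which bonds change? B6-C5 breaks and B6-C3 forms, and boron now stands on the ring neighbour of its old carbon. C3-C7 drops to a single bond, and so does C8-C4, while C5-C4 rises to a double bond, and C7-C8 rises to a double bond. What does each reacting atom bear in the product? C3 is the saturated carbon, with its hydrogen and B6, and C5 keeps one hydrogen alone. Barriers from the reactant at its lowest located minimum, in electronic energy, in the gas phase, on geometries optimised at B3LYP-D3(BJ)/def2-SVP. This step's barrier reads 13.7 kcal/mol at B3LYP-D3(BJ)/def2-SVP and 15.5 kcal/mol at B3LYP-D3(BJ)/def2-TZVP, a move by +1.8 kcal/mol. The moves of 92 steps computed alike in its class have the median +0.8 kcal/mol; between +0.3 kcal/mol and +1.5 kcal/mol fall eight of ten moves: this step lies over the upper end of that span. The class's median added to the barrier at B3LYP-D3(BJ)/def2-SVP estimates the barrier at B3LYP-D3(BJ)/def2-TZVP for a next step computed alike, 0.7 kcal/mol being the allowance: among the steps counted the allowance covered eight of ten or more. By themselves this step's two barriers differ by 1.8 kcal/mol; the sum with the median is 14.5 kcal/mol, 1.0 kcal/mol the distance left: outside the allowance. This step is itself among the 92 steps counted.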